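Follow the reaction `CC/[CH:7]=[N+:3](/C)[O-:5].C[C:9](C(F)(F)F)=[CH2:8]>>CC[C@@H:7]1[N:3](C)[O:5][CH2:8][C@:9]1(C)C(F)(F)F` along its path from the reactant end to the product end, and locate its transition state.

The bonds change in a ring of five atoms: C7, N3 and O5 from one partner, C8 and C9 from the other. As drawn, from left to right, this step is a 1,3-dipolar cycloaddition of a nitrone to an alkene. In the nitrone `CC/[CH:7]=[N+:3](/C)[O-:5]`, C7 carries an ethyl group and a hydrogen and is joined by a double bond to N3. N3 carries the formal positive charge and a methyl group, and O5, bonded to N3, carries the formal negative charge. In the alkene `C[C:9](C(F)(F)F)=[CH2:8]`, C8 is a methylene end, joined by a double bond to C9, and C9 carries a methyl group and the trifluoromethyl group. In the drawn product `CC[C@@H:7]1[N:3](C)[O:5][CH2:8][C@:9]1(C)C(F)(F)F`, a five-membered ring runs from C7 through N3, O5, C8 and C9 and back to C7. C7 and C9 stand next to each other in that ring, and C8 lies between O5 and C9. C7 keeps the ethyl group, N3 the methyl group, and C9 both of its groups.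

Reading the two sides against each other gives the changes. The two ends of the unit C7, N3, O5 meet the two ends of the alkene: C7 meets C9, and O5 meets C8. Two bonds form, C7-C9 and O5-C8. C7-N3 drops to a single bond, and C9-C8 drops to a single bond. The formal charges on N3 and O5 are gone in the drawn product. This path runs through the endo transition state. Endo and exo go by the alkene's methyl group here, and not by its trifluoromethyl group. What stays open is the place of that transition state on the path, its height, and how far the new bonds have come there.

The setting, unless another is named: electronic energy, B3LYP-D3(BJ)/def2-SVP, the gas phase, with a barrier measured from the complex of the two partners. By bond order is meant the Wiberg bond order in the IAO basis, by charge the IAO charge. The pairs to watch on the climb are C7 with C9 and O5 with C8: at 23% of the stretch of the path in which the bonds change, the electronic energy at B3LYP-D3(BJ)/def2-SVP in the gas phase is 12.2 kcal/mol above the complex of the two partners, with C7-C9 at 2.59 Å (bond order 0.10), O5-C8 at 2.31 Å (0.15).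

Where does the transition state lie? The transition state comes at 53% of the stretch of the path in which the bonds change. How high does it stand? The calculation gives a barrier of 18.7 kcal/mol above the complex of the two partners, in electronic energy at B3LYP-D3(BJ)/def2-SVP in the gas phase. Beside it stands a barrier of 22.4 kcal/mol above the complex of the two partners, in electronic energy at ωB97M-V/def2-TZVP//B3LYP-D3(BJ)/def2-SVP in the gas phase. How far have the two new bonds come there? Early or late is judged here by the bond orders: on average the two forming bonds have come 41% of their way at the transition state (early under 40%, late over 60%), which makes it central; the place on the way, in per cent of the stretch, is a second measure. The path has a single stage.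

Once more the eye goes to C7-C9 and O5-C8: at 100% of the stretch of the path in which the bonds change, the electronic energy at B3LYP-D3(BJ)/def2-SVP in the gas phase is 8.1 kcal/mol below the complex of the two partners, with C7-C9 at 1.70 Å (bond order 0.89), O5-C8 at 1.48 Å (0.92). The path goes on beyond the point at 100% of that stretch: the energy there is still 9.3 kcal/mol above the minimum at the product end of the path. The computed step has a reaction energy that comes to -17.4 kcal/mol between the minima at the two ends of the path, in electronic energy at B3LYP-D3(BJ)/def2-SVP in the gas phase.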